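Bonds to break and bonds to make, with the atom labels as in `CCC[C@:10]12[CH:8]=[CH:11][C@H:4]([CH2:1][CH2:3]1)[C:5](C#N)=[C:7]2C#N>>CCC[c:10]1[cH:8][cH:11][cH:4][c:5](C#N)[c:7]1C#N.[CH2:1]=[CH2:3]`: C10-C3 and C4-C1 break, no bond forms between atoms that were apart, and every other change is one of order between atoms already joined. The step drawn here, read from left to right, is a retro-Diels-Alder loss of an alkene from a bicyclooctadiene to an arene.

The reactant `CCC[C@:10]12[CH:8]=[CH:11][C@H:4]([CH2:1][CH2:3]1)[C:5](C#N)=[C:7]2C#N` has two bridgeheads, C10 and C4, joined by three bridges. One bridge is C8 and C11, linked by a double bond, each carbon with one hydrogen; C8 is attached to C10 and C11 to C4. The second bridge is C7 and C5, also linked by a double bond, each carbon carrying a cyano group; C7 is attached to C10 and C5 to C4. The third bridge is saturated: two methylene groups, C3 attached to C10 and C1 attached to C4. The bridgeheads differ as drawn: C10 carries a propyl group and no hydrogen, C4 carries one hydrogen. Any two bridges and the bridgeheads make a six-membered ring.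

Breaking C10-C3 and C4-C1 takes the saturated bridge out whole. C1-C3 rises to a double bond, and these two carbons leave as ethene, `C=C`. The remaining six-membered ring, C10, C8, C11, C4, C5 and C7, is the new benzene ring of `CCC[c:10]1[cH:8][cH:11][cH:4][c:5](C#N)[c:7]1C#N`, with the propyl group on C10, one hydrogen each on C4, C8 and C11, and cyano groups on C5 and C7. Within it, C10-C8, C10-C7, C11-C4 and C4-C5 gain double-bond character, while C8-C11 and C5-C7, drawn double in the reactant, are now ring bonds of the arene.

Both barriers are electronic energies in the gas phase, counted from the reactant at its lowest located minimum, on geometries from B3LYP-D3(BJ)/def2-SVP. From M06-2X/def2-TZVP to ωB97M-V/def2-TZVP this step's barrier goes from 31.3 kcal/mol to 34.4 kcal/mol: by +3.1 kcal/mol. The 112 steps of its class computed alike show +3.2 kcal/mol in the median for that change, eight of ten between +2.9 kcal/mol and +3.5 kcal/mol: this step lies inside that span. The barrier at M06-2X/def2-TZVP with the class's median added came within 0.3 kcal/mol of the barrier at ωB97M-V/def2-TZVP in eight of ten or more of these steps: allow for as much on a next step of the class. For this step too the sum came within the allowance: 34.5 kcal/mol, 0.1 kcal/mol from its barrier at ωB97M-V/def2-TZVP; without the median added the miss is 3.1 kcal/mol; this step is itself among the 112 steps counted.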